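The reactant carries two amino groups on one carbon, and a bridging nitrogen links that carbon to an alkene carbon: `C=[C:7](C)[NH:6][CH:5](N)[NH2:2]>>[H]/[N:6]=[CH:5]/N.C=[C:7](C)[NH2:2]`. The steps of one class all share one pattern of changing bonds between the same elements; in this step a carbon-nitrogen bond forms, two carbon-nitrogen bonds break and a carbon-nitrogen single bond becomes a double bond; the members are steps that start from one molecule, taken from a public data set and computed anew. For the class it counts which bonds change and which of them share an atom, nothing else in the molecule; no member has more than 10 non-hydrogen atoms.

What sits at each reacting atom? C5 bears one hydrogen and three nitrogens: N2 of an amino group, an unlabelled amino group, and N6. N6 bears one hydrogen and bridges C5 and C7. C7 is an alkene carbon that bears a methyl group and is double-bonded to a methylene end.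

Which bonds change between these atoms? C5-N2 breaks and C7-N2 forms, moving N2 from C5 to C7. N6-C7 breaks, and C5-N6 rises to a double bond. At the saddle point, the reacting atoms C5, N6, C7 and N2 form a ring of four atoms.

What is new in the products? Two separate molecules come out. In one, C5 bears the unlabelled amino group beside its double bond to N6. In the other, C7 bears N2 as an amino group.

Counted from the minimum at the reactant end of the path: electronic energies, gas phase, geometries from B3LYP-D3(BJ)/def2-SVP throughout.

The barrier of this step: 68.2 kcal/mol at B3LYP/def2-SVP; 67.8 kcal/mol at B3LYP-D3(BJ)/def2-SVP; the move, -0.4 kcal/mol. Its class, 162 steps computed alike, has a median of -0.7 kcal/mol for that change, with eight of ten from -1.6 kcal/mol to +0.2 kcal/mol: this step lies inside that span. The class's median move, -0.7 kcal/mol, is smaller than the allowance, so it is the allowance that counts; for a next step of this class computed alike, add the class's median to its barrier at B3LYP/def2-SVP and allow 0.9 kcal/mol either way for the barrier at B3LYP-D3(BJ)/def2-SVP: in the class itself that held for eight of ten or more of the steps. If nothing is added, this step's barrier at B3LYP/def2-SVP is 0.4 kcal/mol off the one at B3LYP-D3(BJ)/def2-SVP; with the median added the sum reads 67.5 kcal/mol and misses by 0.3 kcal/mol: within the allowance. The 162 steps counted include this step.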